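Question: for the addition of one molecule to another shown as `[H]/[N:2]=[C:9](\O)[CH2:1][CH:7]=C.[OH2:5]>>C=[CH:7][C:9](O)([NH2:2])[CH2:1][OH:5]`, what would one forecast for the barrier, the proton's position and the place of the transition state on the path, and what does the calculation return?

The forecaster thought at once of a vinyl shift coupled to an addition across the carbon-nitrogen double bond. As drawn, partner A is `[H]/[N:2]=[C:9](\O)[CH2:1][CH:7]=C`, which bears C1, N2, C7 and C9, and partner B is `[OH2:5]`, which bears H5 and O5. Three bonds form: C9-C7, C1-O5 and N2-H5. Two bonds break: C1-C7 and O5-H5. The vinyl carbon C7 leaves the methylene carbon C1 and ends on C9, the oxygen O5 takes its place on C1, and the proton H5 ends on the nitrogen N2. The reacting atoms form a ring of six atoms at the transition state.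

The forecaster reasoned that the migration had no good push behind it. In the forecaster's view C1 carried no positive charge, and C9 was thought to be fed by its hydroxyl group and, mistakenly, by its nitrogen, which as an imine nitrogen draws electron density from C9. The forecaster pictured the vinyl group bridging C1 and C9 while the oxygen approached C1 from the other side, and it reasoned that the proton would be stretching toward the nitrogen at the same moment. With so many motions to be coordinated by a single small molecule, the forecaster expected partly broken bonds everywhere and a very high barrier. The proton transfer should be symmetric at the saddle point, the forecaster argued, with the proton expected at equal distances from oxygen and nitrogen. The forecaster assumed that the heavy-atom bonds would all be at intermediate lengths, and it concluded that the transition state would lie midway along the path.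

Now the answer from the calculation, beginning with the geometry. The proton comes up at once. In the optimised saddle point the bond to be made shows an N2-H5 distance of 1.63 Å at the transition state, against an N2-H5 distance of 1.02 Å at the product end of the path. On this distance, the blind forecast of 1.25 Å for N2-H5 at the transition state came out 0.38 Å too short. The bond that the proton gives up shows an O5-H5 distance of 1.04 Å, set against an O5-H5 distance of 0.98 Å at the reactant end of the path. The blind forecast of 1.25 Å for O5-H5 at the transition state came out 0.21 Å too long.

The carbon skeleton is the next thing to ask about. The migrating carbon is found with a C9-C7 distance of 1.64 Å and a C1-C7 distance of 2.04 Å. The oxygen stands off with a C1-O5 distance of 2.18 Å, to be compared with a C1-O5 distance of 1.41 Å at the product end of the path.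

How far each bond has come is a matter of bond orders, and a convention is needed: the bond orders are of Wiberg's kind, in the IAO basis and the charges are IAO charges, at B3LYP-D3(BJ)/def2-SVP. For the migration, C9-C7 has covered 72% of the way to its product bond order at the transition state, and C1-C7 has covered 67% of the way to its product bond order. For the oxygen's new bond, C1-O5 has covered 25% of the way to its product bond order. For the proton, N2-H5 has covered 14% of the way to its product bond order, and O5-H5 has covered 16% of the way to its product bond order. As for the sequence, along the path C9-C7 and C1-C7 change together, and along the path C9-C7 changes before N2-H5. Likewise along the path C1-C7 changes before C1-O5. The double bond to nitrogen is caught with a C9-N2 bond order of 1.26 at the transition state. The nitrogen itself carries a charge of -0.49 e on N2 at the reactant end of the path and a charge of -0.69 e on N2 at the transition state. Over all five bonds, the several forming and breaking bonds have made 39% of their change in bond order on average, and the unevenness is expressed as a synchronicity of 0.60 at the transition state. Regarding the place of the saddle point on the path, the blind forecast that the transition state would be central does not hold: this is an early transition state.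

What remains is the height of the climb. The convention for energies is this: unless something else is named, an energy here is an electronic energy at ωB97M-V/def2-TZVP on geometries from B3LYP-D3(BJ)/def2-SVP in the gas phase, and a barrier is counted from the separated molecules. For this single step the computed result is an 81.7 kcal/mol barrier in electronic energy above the separated molecules at ωB97M-V/def2-TZVP//B3LYP-D3(BJ)/def2-SVP in the gas phase. Against that figure, the blind forecast of 60.0 kcal/mol for the barrier in electronic energy above the separated molecules at ωB97M-V/def2-TZVP//B3LYP-D3(BJ)/def2-SVP in the gas phase came out 21.7 kcal/mol too low.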